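`C1(N2C(S[C:6]=1[C:1](=[O:5])[NH:2][c:4]1c(C)cc(cc1C)C)=NCC2)C`

Every bond in this molecule survives the step: the fused pair of rings with its sulfur and its methyl group, the carbonyl on C6, and the mesityl ring on N2 all stay in place, and start and end share one drawing. Here it is: `C1(N2C(S[C:6]=1[C:1](=[O:5])[NH:2][c:4]1c(C)cc(cc1C)C)=NCC2)C` What moves, then? Read outward from C6: C1 sits on that ring carbon, O5 sits on C1, and N2 carries H2 and the ring carbon C4, whose neighbours on either side each bear a methyl group. The marked bond is C1-N2. The step is a turn about the carbon-nitrogen bond in an N-aryl amide. The side of O5 is held by C4 at the start and by H2 at the end. The source of energies and coordinates is OrbMol v2 (a neural network potential).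

A forecaster had a note on the starting form, the drawing and the kind of step, and no number. The forecaster took the start for the usual amide arrangement and placed the end above it, with the bulky aryl group sent across from the oxygen towards the ring, which made the climb from the start the larger of the two directions. The forecaster reasoned that rotation removed the overlap between the nitrogen lone pair and the carbonyl, a loss that cost secondary amides a fair amount in the gas phase. The forecaster then argued for a discount: the electron-rich fused ring, pushed by its sulfur and its amidine-like nitrogen, already fed the carbonyl and competed with the amide nitrogen, and the ortho methyl groups strained the planar amide a little, a strain relieved at the top. The forecaster judged the mesityl ring, standing roughly perpendicular to the amide plane, electronically idle at first, with slight help once the freed lone pair began to reach it. The forecaster also let any good contact between sulfur and oxygen persist, as the acyl plane stayed conjugated with the ring. At the saddle the forecaster pictured the nitrogen pyramidalising and the carbon-nitrogen bond becoming almost a single bond, and committed to a figure for the barrier and another for that bond.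

Take the energy first. Numbers mean gas-phase electronic energy, measured from the starting minimum. The computation finds a barrier of 13.6 kcal/mol. One starting conformer lies behind the barrier. On the barrier the forecaster named 16.0 kcal/mol, which is 2.4 kcal/mol too high. OrbMol v2 aims to copy ωB97M-V in def2-TZVPD. As for the forecaster's order of the two forms, end minus start is 0.3 kcal/mol, too little to call one the lower.

Then follow the atoms. At the start C1-N2 is 1.37 Å, at the transition state 1.44 Å, at the end 1.37 Å. The forecast of 1.44 Å for the axis at the transition state met the computed value. The sum of the three bond angles at N2 moves from 357° through about 340° in the transition structure to 359°. The dihedral angle O5-C1-N2-H2 reads 52° at the saddle point, against about 160° at the start and about 5° at the end. The torsion angle O5-C1-N2-C4 reads -74° in the transition structure, against about 5° at the start and about -170° at the end. At the transition state C4 and H2 straddle the carbonyl plane and lean toward O5. N2-C4 turns as well on the way. At the saddle point C1-C6 measures 1.45 Å; it is 1.48 Å at the start and 1.47 Å at the end. C1-O5 is 1.22 Å at the start, 1.21 Å in the transition state and 1.23 Å at the end. Read the path with one thing in mind. Only one of the two ways over the top was computed.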